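Take the reaction as drawn: `C/[N:5]=[N+:1](\C)[N-:3]c1ccccc1.C[C:6]#[CH:7]>>C[N:5]1[N:1](C)[N:3](c2ccccc2)[C:6](C)=[CH:7]1`. Start with what sits on the reacting atoms. N5 carries a methyl group and is double-bonded to N1, which carries a methyl group of its own and the positive formal charge. N3 holds the negative formal charge and the phenyl ring. On the alkyne, C6 bears a methyl group and C7 a hydrogen. As drawn, from left to right, this step is a 1,3-dipolar cycloaddition of an azimine to an alkyne. What has to change? N5-C7 forms, N3-C6 forms, N5-N1 drops to a single bond, and C6-C7 drops from a triple to a double bond. The product holds a ring of five atoms: N5, N1, N3, C6 and C7.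

Now, you will hear people talk of "the barrier" of this step, as if one saddle point meant one number. So what must you ask of any figure quoted for it? From where is it counted? And which level of theory stands behind it? Let us fix our convention: barriers are counted from the separated molecules; unless something else is named they are given in electronic energy, in the gas phase, at ωB97M-V/def2-TZVP//B3LYP-D3(BJ)/def2-SVP. How high is the saddle point, then? The calculation finds a barrier of 16.0 kcal/mol in electronic energy above the separated molecules at ωB97M-V/def2-TZVP//B3LYP-D3(BJ)/def2-SVP in the gas phase.

Now move the zero. The two partners also form a complex, and that minimum is a starting point of its own. The same saddle point carries a barrier of 24.0 kcal/mol in electronic energy above the complex of the two partners at ωB97M-V/def2-TZVP//B3LYP-D3(BJ)/def2-SVP in the gas phase. And at the level that produced the geometries, how far apart do the two zeros lie? Counted from the complex of the two partners the barrier in electronic energy at B3LYP-D3(BJ)/def2-SVP in the gas phase is 10.0 kcal/mol higher than counted from the separated molecules. One caution: in a basis of this size each partner borrows the other's basis functions once the two are close, which lowers the complex and the transition state by a few kcal/mol against the separated molecules (basis-set superposition).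

So much for the zero. Now keep the geometries and change the level: what does each one give? Side by side, the barrier in electronic energy above the separated molecules in the gas phase, always with the saddle point and the minima on both sides as optimised at B3LYP-D3(BJ)/def2-SVP, comes to 11.3 kcal/mol at B3LYP-D3(BJ)/def2-SVP, 16.8 kcal/mol at M06-2X/def2-TZVP, 10.0 kcal/mol at PBE0-D3(BJ)/def2-SVP, 13.9 kcal/mol at PBE0-D3(BJ)/def2-TZVP and 16.0 kcal/mol at ωB97M-V/def2-TZVP. How does each stand against the level of the geometries themselves? Set against B3LYP-D3(BJ)/def2-SVP, M06-2X/def2-TZVP//B3LYP-D3(BJ)/def2-SVP raises the barrier, counted from the separated molecules, by 5.4 kcal/mol, both in electronic energy in the gas phase. Next, set against B3LYP-D3(BJ)/def2-SVP, PBE0-D3(BJ)/def2-SVP//B3LYP-D3(BJ)/def2-SVP lowers the barrier, counted from the separated molecules, by 1.3 kcal/mol, both in electronic energy in the gas phase. Last, set against B3LYP-D3(BJ)/def2-SVP, PBE0-D3(BJ)/def2-TZVP//B3LYP-D3(BJ)/def2-SVP raises the barrier, counted from the separated molecules, by 2.5 kcal/mol, both in electronic energy in the gas phase.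

Where does the step lead once the ring has closed? The step has a reaction energy in electronic energy between the minima at the two ends of the path at B3LYP-D3(BJ)/def2-SVP in the gas phase that comes to -46.4 kcal/mol. The calculation also gives a reaction energy in electronic energy between the minima at the two ends of the path at ωB97M-V/def2-TZVP//B3LYP-D3(BJ)/def2-SVP in the gas phase that comes to -48.8 kcal/mol.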